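The ring of atoms in which the bonds change is what we put on the board, inside the step as drawn: `C/[CH:5]=[N+:7](/C)[O-:6].CO[C:1](C)=[CH2:9]>>CO[C@:1]1(C)[O:6][N:7](C)[C@H:5](C)[CH2:9]1`. At the saddle point the reacting atoms C5, N7, O6, C1 and C9 form a ring of five atoms, and the shape there is endo. Endo and exo go by the alkene's methyl group here, and not by its ether group. The step drawn here, read from left to right, is a 1,3-dipolar cycloaddition of a nitrone to an alkene. Two bonds form: C5-C9, from the nitrone carbon to the methylene end of the alkene, and O6-C1, from the oxygen to the carbon bearing the methoxy and methyl groups. C5-N7 drops to a single bond, and C9-C1 drops to a single bond.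

The saddle point and the minima on both sides are optimised at B3LYP-D3(BJ)/def2-SVP in the gas phase. Every other level we use is a single point on those geometries. How high is the barrier at the geometry's own level? How far does that number differ from one level to the next, and what becomes of the reaction energy?

Unless something else is named, an energy here is an electronic energy at B3LYP-D3(BJ)/def2-SVP in the gas phase and a barrier is counted from the separated molecules. For the climb from the two molecules to the saddle point, the calculation gives a 10.3 kcal/mol barrier above the separated molecules, in electronic energy at B3LYP-D3(BJ)/def2-SVP in the gas phase. On the product side we find a reaction energy that comes to -31.1 kcal/mol between the separate, relaxed molecules of the two sides, in electronic energy at B3LYP-D3(BJ)/def2-SVP in the gas phase.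

Now we keep the basis set and change the functional, in two turns. The first single point brings a 19.3 kcal/mol barrier above the separated molecules, in electronic energy at B3LYP/def2-SVP//B3LYP-D3(BJ)/def2-SVP in the gas phase. Beside it we write a reaction energy that comes to -24.6 kcal/mol between the separate, relaxed molecules of the two sides, in electronic energy at B3LYP/def2-SVP//B3LYP-D3(BJ)/def2-SVP in the gas phase. From B3LYP-D3(BJ)/def2-SVP to B3LYP/def2-SVP//B3LYP-D3(BJ)/def2-SVP the barrier, counted from the separated molecules, rises by 9.0 kcal/mol; both barriers are in electronic energy in the gas phase. The second turn brings a 10.0 kcal/mol barrier above the separated molecules, in electronic energy at PBE0-D3(BJ)/def2-SVP//B3LYP-D3(BJ)/def2-SVP in the gas phase. For the product side we have a reaction energy that comes to -37.7 kcal/mol between the separate, relaxed molecules of the two sides, in electronic energy at PBE0-D3(BJ)/def2-SVP//B3LYP-D3(BJ)/def2-SVP in the gas phase. From B3LYP-D3(BJ)/def2-SVP to PBE0-D3(BJ)/def2-SVP//B3LYP-D3(BJ)/def2-SVP the barrier, counted from the separated molecules, moves by 0.3 kcal/mol: the two values count as about the same; both barriers are in electronic energy in the gas phase.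

What happens when we keep the geometry's own functional and change the basis set? One choice yields a 10.2 kcal/mol barrier above the separated molecules, in electronic energy at B3LYP-D3(BJ)/6-31G(d)//B3LYP-D3(BJ)/def2-SVP in the gas phase. With it goes a reaction energy that comes to -32.8 kcal/mol between the separate, relaxed molecules of the two sides, in electronic energy at B3LYP-D3(BJ)/6-31G(d)//B3LYP-D3(BJ)/def2-SVP in the gas phase. From B3LYP-D3(BJ)/def2-SVP to B3LYP-D3(BJ)/6-31G(d)//B3LYP-D3(BJ)/def2-SVP the barrier, counted from the separated molecules, moves by 0.1 kcal/mol: the two values count as about the same; both barriers are in electronic energy in the gas phase. The other choice yields a 16.5 kcal/mol barrier above the separated molecules, in electronic energy at B3LYP-D3(BJ)/def2-TZVP//B3LYP-D3(BJ)/def2-SVP in the gas phase. We set next to it a reaction energy that comes to -23.4 kcal/mol between the separate, relaxed molecules of the two sides, in electronic energy at B3LYP-D3(BJ)/def2-TZVP//B3LYP-D3(BJ)/def2-SVP in the gas phase. From B3LYP-D3(BJ)/def2-SVP to B3LYP-D3(BJ)/def2-TZVP//B3LYP-D3(BJ)/def2-SVP the barrier, counted from the separated molecules, rises by 6.2 kcal/mol; both barriers are in electronic energy in the gas phase.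

One level remains on the board, and it differs from the geometry's own in both functional and basis set. There the saddle point stands at a 16.5 kcal/mol barrier above the separated molecules, in electronic energy at ωB97M-V/def2-TZVP//B3LYP-D3(BJ)/def2-SVP in the gas phase. The product side carries a reaction energy that comes to -35.2 kcal/mol between the separate, relaxed molecules of the two sides, in electronic energy at ωB97M-V/def2-TZVP//B3LYP-D3(BJ)/def2-SVP in the gas phase. From B3LYP-D3(BJ)/def2-SVP to ωB97M-V/def2-TZVP//B3LYP-D3(BJ)/def2-SVP the barrier, counted from the separated molecules, rises by 6.2 kcal/mol; both barriers are in electronic energy in the gas phase.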